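The groups next to the metal open the reading of this alkene complex: `[RhH2+:4]<-1<-2(<-[OH:6]C)(<-[CH:7]([C@H]([C@@H]3C[C@H]([C@H](CC3=[O:5])OC)O)c3ccccc3)=[CH2:1]1)<-[P:3](c1ccccc1)(CC[P:2]2(c1ccccc1)c1ccccc1)c1ccccc1>>[RhH+:4]<-1([C@@H:7]([CH3:1])[C@H]([C@@H]2C[C@H]([C@H](CC2=[O:5])OC)O)c2ccccc2)(<-[OH:6]C)<-[P:3](c2ccccc2)(CC[P:2]1(c1ccccc1)c1ccccc1)c1ccccc1`. In the starting complex Rh4 holds bis(diphenylphosphino)ethane and methanol. Beside them Rh4 holds H4, a second hydrogen and the terminal alkene C7-C1, side-on. The two-carbon bridge between P2 and P3 closes a five-membered ring with Rh4, and each phosphorus carries two phenyl rings. The methanol oxygen bears a methyl group and H6. C7 is bonded to a chain carbon that carries a phenyl ring and a six-membered ketone ring, and that ring holds O5 as its carbonyl oxygen, a methoxy group and a hydroxy group.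

What happens here is an insertion of an alkene into one rhodium-hydrogen bond of a cationic dihydride. C1-H4 forms while Rh4-H4 and Rh4-C1 turn into an agostic contact. The second hydrogen stays on Rh4, and C7 ends as an alkyl carbon bonded to Rh4, C1 and the chain carbon. Both geometries and energies were produced by OrbMol v2, a neural network potential. The whole is a singly charged cation, computed without a counterion. One arrangement of the ligands was computed.

The drawing leaves several matters open. Must the alkene turn before H4 can reach C1? The alkene starts lined up with the bond from Rh4 to H4, so no turn is in the barrier. Does H6 on the methanol stay in contact with the ketone oxygen O5 while the alkene reacts? The distance H6···O5 stays at 1.8 Å throughout. What becomes of the new carbon-hydrogen pair once it has formed? At the end H4 and C1 are held by Rh4 in an agostic contact, which the drawing leaves out.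

How far does H4 travel from the metal? At the outset Rh4-H4 is 1.58 Å, at the top 1.64 Å, at the finish 1.86 Å. What does the metal do with C1 meanwhile? At the top Rh4-C1 comes to 2.24 Å; it is 2.29 Å at the outset and 2.33 Å at the finish. How does the alkene bond respond? At the outset C7-C1 is 1.37 Å, at the top 1.43 Å, at the finish 1.49 Å. Where does the new bond settle? C1-H4 is 1.19 Å at the finish. The saddle-point length of C1-H4 is left out, as the method fixes it less well. How do the other atoms on Rh4 respond? Rh4-C7 moves from 2.14 Å at the top to 2.06 Å at the finish. Rh4-P2 is 2.38 Å at the outset, 2.32 Å at the top and 2.24 Å at the finish. At the top Rh4-P3 reads 2.32 Å; it is 2.26 Å at the outset and 2.37 Å at the finish.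

OrbMol v2 imitates ωB97M-V/def2-TZVPD, and a small network taught at that level on similar steps corrected the electronic energies. Zero-point energy is not part of the electronic energies, and a hydrogen moves in this step. The zero is the starting minimum, with gas-phase electronic energy. The path climbs to a saddle point 7.0 kcal/mol above the start. The path was traced from a single initial conformer. Counted from the start, the final form is 3.2 kcal/mol higher. The profile also holds an activation barrier of 3.8 kcal/mol for the way back. The earlier and later steps of the cycle were left out.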